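A: The same atoms, the same bonds and the same fused core stand on both sides of this step.

`Clc1cc2n[c:7]([c:6](-[c:5]3[c:8]([Cl:4])ccc[cH:10]3)[c:9]([OH:1])c2nc1)[OH:2]`

B: The moving part is the bond C6-C5, which joins a benzene ring bearing chlorine at C8 to the core, where C6 sits between the hydroxy-bearing carbons C7 and C9.

A: No bond forms or breaks: this is the passage of two linked aromatic rings through one plane.

B: Which groups flank that bond?

A: Next to the axis, C9 bears a hydroxy group, C7 bears a hydroxy group, C10 bears a hydrogen and C8 bears a chlorine.

B: And which atoms have to pass each other?

A: Going through the plane brings C7 past C10 and C9 past C8.

B: Where do the numbers come from?

A: Behind energies and structures stands OrbMol v2, a neural network potential.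

B: The forecaster read the moving ring as carrying chlorine on one flank and hydrogen on the other, and took the rings to start close to perpendicular. Conjugation across C6-C5 seemed to gain little against the pressure of chlorine on both oxygens, and the unequal flanks suggested a twist a little short of a right angle. Both hydroxyl hydrogens were thought to point away from the aryl ring, leaving oxygen lone pairs facing it and no attractive contact in the flat form. In the passage, the forecaster took Cl4 against O1 as the dominant cost, a hard contact between two electron-rich atoms, and H10 against O2 as a milder one. Relief was thought to come from opening the angles at C5 and C6, stretching C6-C5 and bending the rings out of plane. With oxygen smaller than a methyl group, the forecaster settled on a substantial but not extreme barrier.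

A: The potential approximates ωB97M-V with def2-TZVPD.

B: How far does the ring turn?

A: At the outset the twist of one ring against the other is about 70°, at the top 5°, at the finish about 70°. The torsion C7-C6-C5-C8 is 176° at the top.

B: How did the forecast do on the starting twist?

A: The guess for the twist at the start, 83°, lay about 13° too wide.

B: Which contacts does the passage produce?

A: Where C7 passes C10, the nearest approach is O2···H10 at 1.94 Å. At the top, where C9 meets C8, O1···Cl4 is down to 2.68 Å.

B: What happens around the moving bond itself?

A: At the outset C6-C5 is 1.48 Å, at the top 1.51 Å, at the finish 1.48 Å. The angle C6-C5-C10 moves from 120° through 117° at the top to 120°.

B: What about the energies?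

A: Barriers count from the first minimum, as gas-phase electronic energy. The end minus the start is 0.0 kcal/mol, too little to call one the lower. Between the two minima the path climbs over a barrier of 26.9 kcal/mol.

B: The path started from one initial conformer.

A: How did the forecast do on that climb?

B: The guess of 18.0 kcal/mol for the barrier was 8.9 kcal/mol too low.

A: What remains outside this path?

B: Only this passage was computed, not the one that brings C7 past C8.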